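`C[C@@:5]1(C(F)(F)F)[CH2:1][C:6](=O)[O:7]1`

Which bonds have to be made and which broken here, and what happens to C1-C6, C5-O7, C1-C5 and O7-C6? You can work that out from the reaction as drawn: `C[C@@:5]1(C(F)(F)F)[CH2:1][C:6](=O)[O:7]1>>C[C:5](C(F)(F)F)=[CH2:1].O=[C:6]=[O:7]`. The step drawn here, read from left to right, is a loss of carbon dioxide from a beta-lactone ([2+2] cycloreversion to an alkene).

What do you have on the left? One molecule, `C[C@@:5]1(C(F)(F)F)[CH2:1][C:6](=O)[O:7]1`, with a four-membered ring of C1, C5, O7 and C6. C5 is joined to C1 and O7, C1 is a methylene carbon joined to C6, and C6 bears a carbonyl oxygen outside the ring and is joined to O7. What else sits on C5? A methyl group and a trifluoromethyl group, so C5 has four different partners and is a stereocentre as drawn.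

And on the right? Two molecules. The alkene `[CH2:1]=[C:5](C)C(F)(F)F` has C5 at its substituted end and C1 as its methylene end, and carbon dioxide, `O=[C:6]=[O:7]`, is built from C6, O7 and the former carbonyl oxygen.

Now read across the arrow. C1-C6 breaks, and C5-O7 breaks. Are any atoms joined on the right that were apart on the left? None are. The new bonds are second bonds between neighbours: C1-C5 rises to a double bond, and O7-C6 rises to a double bond. C5 now has three neighbours, and its stereocentre is gone.

The energies are electronic, in the gas phase; the two levels differ in how the energy is computed, not in the structures: the geometries are those of B3LYP-D3(BJ)/def2-SVP; each reaction energy is taken between the separate, relaxed molecules of the two sides. This step's reaction energy reads -8.8 kcal/mol at B3LYP-D3(BJ)/def2-SVP and -8.2 kcal/mol at ωB97M-V/def2-TZVP; the shift is +0.6 kcal/mol. For this class (172 counted steps), the shift has its median at +1.2 kcal/mol; +0.3 kcal/mol to +1.7 kcal/mol holds eight of ten; this step is among those counted and lies inside that span. On a further step of the class, add 1.2 kcal/mol to the value at B3LYP-D3(BJ)/def2-SVP, and the result estimates that step's reaction energy at ωB97M-V/def2-TZVP; 0.9 kcal/mol is the margin, that span's farthest reach from its median; the margin tells how well the one level can stand in for the other in this class, not how accurate either is. Worked on this step, -8.8 kcal/mol plus 1.2 kcal/mol makes -7.6 kcal/mol, where ωB97M-V/def2-TZVP gives -8.2 kcal/mol, 0.6 kcal/mol away, inside the margin.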